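The question is how high the barrier is, how long the two boron-carbon contacts are at the transition state, and where that transition state stands on the path of the step `CC(C)[C:1]1=[CH:5][C@H:8]([B:2]2OCCO2)[CH:4]=[CH:6]1>>CC(C)[C:1]1=[CH:6][C@@H:4]([B:2]2OCCO2)[CH:8]=[CH:5]1`. At first sight the forecaster reasoned that the empty orbital on boron should accept electron density from C4 as the old bond to C8 loosens. As drawn, from left to right, this step is a [1,5]-sigmatropic shift of a boryl group around a cyclopentadiene ring. The two sides of this step are mirror images of one molecule, which a drawing without stereo marks does not show: the step is degenerate.

The drawing holds a five-membered carbon ring and a second five-membered ring of boron, two oxygen atoms and two carbon atoms. The boron atom B2 is bonded to C8 in the reactant and to C4 in the product, and C4 and C8 are directly bonded to each other. B2-C8 breaks and B2-C4 forms. C1-C5 and C4-C6 drop to single bonds, while C8-C5 and C6-C1 rise to double bonds. An isopropyl group stands on C1, the ring atom bonded to neither C4 nor C8.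

The forecaster pictured a bridged three-centre transition state with boron bound about equally to C4 and C8. It reasoned that the isopropyl group related to both carbons in the same way, so the step should be thermoneutral and the transition state symmetric. It expected the two oxygen atoms on boron to donate lone-pair density into the empty orbital, and that donation should blunt its acceptor ability and raise the barrier. It expected both contacts to be stretched by the same amount into a half-formed and half-broken interaction. It concluded that the transition state should be central by symmetry.

Now the calculation, beginning with the contacts of boron to the ring. The bond that breaks starts with B2-C8 measuring 1.58 Å at the reactant end of the path. The saddle point shows B2-C8 measuring 1.75 Å at the transition state. The forecast of 1.85 Å for B2-C8 came out 0.10 Å too long, which counts as a hit. The new bond ends with B2-C4 measuring 1.58 Å at the product end of the path. The computed saddle point has B2-C4 measuring 1.77 Å at the transition state. The forecast of 1.85 Å for B2-C4 came out 0.08 Å too long, which counts as a hit.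

How far have the bonds come at that point? Charges are IAO charges and bond orders are Wiberg bond orders in the IAO basis, at B3LYP-D3(BJ)/def2-SVP. The boron contacts stand with B2-C4 with a bond order of 0.51 at the transition state and B2-C8 with a bond order of 0.53. Among the ring bonds, one pair stands with C8-C5 with a bond order of 1.28 and C6-C1 with a bond order of 1.42. The other pair stands with C4-C6 with a bond order of 1.31 and C1-C5 with a bond order of 1.43. B2-C4 stands at 54% of its change in bond order, and B2-C8 stands at 44% of its change in bond order. On average the two forming and breaking bonds stand at 49% of their change in bond order. B2-C4 at the transition state, 1.77 Å, and B2-C8, 1.75 Å, are about the same.

Where, then, does the transition state stand? The blind forecast that the transition state would be central holds: this is a central transition state. Along the path the bonds change in one stage.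

The charges at the three atoms of the shift come next. Boron itself shows a charge of 0.50 e on B2 at the reactant end of the path and a charge of 0.50 e on B2 at the transition state. The carbon it leaves shows a charge of -0.26 e on C8 at the reactant end of the path and a charge of -0.21 e on C8 at the transition state. The carbon it joins shows a charge of -0.14 e on C4 at the reactant end of the path and a charge of -0.20 e on C4 at the transition state.

What remains is the height of the climb. Unless the sentence names something else, read every energy as electronic energy at ωB97X-D/def2-TZVP on geometries from B3LYP-D3(BJ)/def2-SVP in the gas phase and every barrier as measured from the minimum at the reactant end of the path. The calculation gives a 14.4 kcal/mol barrier above the minimum at the reactant end of the path, in electronic energy at ωB97X-D/def2-TZVP//B3LYP-D3(BJ)/def2-SVP in the gas phase. The blind forecast of 17.0 kcal/mol for the barrier in electronic energy above the minimum at the reactant end of the path at ωB97X-D/def2-TZVP//B3LYP-D3(BJ)/def2-SVP in the gas phase came out 2.6 kcal/mol too high.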